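In the reaction `C=C[C:1](=[O:2])[CH:4](N)[C:8](C)(C)C>>C=C[C:1]1([C:8](C)(C)C)[O:2][CH:4]1N`, C8-C1 has to form, C4-O2 has to form and C8-C4 has to break. This step is classed by the bonds that change in it: a carbon-carbon bond forms, a carbon-oxygen bond forms, a carbon-carbon bond breaks and a carbon-oxygen double bond becomes a single bond; the other members are steps that start from one molecule, taken from two public data sets and computed anew, that share this pattern. In the steps of one class the same bonds change and the same ones share an atom; the members have at most 10 non-hydrogen atoms.

What is the starting molecule? It is an open-chain ketone with an amino group on the carbon next to the carbonyl. C1 is the carbonyl carbon, with a double bond to O2, a vinyl group on one side and C4 on the other. C4 bears one hydrogen, the amino group, C1 and C8. C8 is the central carbon of a tert-butyl group: three methyl groups sit on it, and its fourth bond goes to C4.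

Where does the tert-butyl group go? It stands on C4 in the reactant and on C1 in the product: C8-C4 breaks and C8-C1 forms.

What becomes of the carbonyl oxygen? C1-O2 drops to a single bond, and C4-O2 forms as a new bond from the oxygen to the neighbouring carbon.

What shape do the reacting atoms take at the saddle point? There C1, O2, C4 and C8 form a ring of four atoms.

What is new in the product? It is an epoxide, with a three-membered ring of C1, O2 and C4. C1 now bears the vinyl group and the tert-butyl group, and C4 bears its hydrogen and the amino group, so that oxygen and nitrogen share one ring carbon.

On geometries from B3LYP-D3(BJ)/def2-SVP throughout: electronic energies in the gas phase, with barriers from the minimum at the reactant end of the path.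

At M06-2X/def2-TZVP this step's barrier is 56.8 kcal/mol, at ωB97M-V/def2-TZVP 57.6 kcal/mol: a move by +0.8 kcal/mol. For that change the class's median is +0.6 kcal/mol over 119 steps computed alike; eight of ten lie between -1.3 kcal/mol and +2.0 kcal/mol; this step lies inside that span. A median move of +0.6 kcal/mol is less than the scatter around it: the allowance counts for more than the median; what carries over to a next step computed alike is the barrier at M06-2X/def2-TZVP plus the class's median, with an allowance of 1.9 kcal/mol, as an estimate of the barrier at ωB97M-V/def2-TZVP: it held in eight of ten or more of these steps. Left as it stands, this step's 56.8 kcal/mol at M06-2X/def2-TZVP lies 0.8 kcal/mol from its barrier at ωB97M-V/def2-TZVP; once the median is added the distance is 0.2 kcal/mol (the sum: 57.4 kcal/mol): within the allowance. This step belongs to the 119 steps counted.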